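In `C/[CH:2]=[CH:3]/[CH:5]=[CH:4]/CO.NC(=O)[CH:9]=[CH2:8]>>C[C@H:2]1[CH:3]=[CH:5][C@@H:4](CO)[C@@H:9](C(N)=O)[CH2:8]1` the reacting carbons carry different groups: C2 bears a methyl group, C4 a hydroxymethyl group and C9 a carbamoyl group, while C8 is a methylene end. C3 and C5 are the inner carbons of the diene and carry only hydrogen. The step drawn here, read from left to right, is a Diels-Alder reaction. Two bonds form, C2-C8 and C4-C9, and they close a six-membered ring in the product. C3-C5 rises to a double bond, while C2-C3, C5-C4 and C8-C9 drop to single bonds. At the transition state the reacting atoms form a ring of six atoms, in the endo arrangement of the carbamoyl group, and the carbonyl group on C9 is s-cis.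

How high should the barrier be? The forecaster reasoned that the substituents at C2 and C4 would make the diene modestly electron rich. It reasoned that the carbamoyl group would withdraw electron density less strongly than an aldehyde or ester group. The forecaster concluded that the polar acceleration would be moderate. The forecaster thought that both substituted ends of the diene would have to pyramidalize on the way to the saddle point. For the overall energy change, the forecaster reasoned that turning two pi bonds into two sigma bonds within a new six-membered ring should be strongly exothermic. It expected the lost conjugation in both partners to offset a part of this.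

Unless something else is named, an energy here is an electronic energy at ωB97M-V/def2-TZVP on geometries from B3LYP-D3(BJ)/def2-SVP in the gas phase and a barrier is counted from the separated molecules. The calculation assigns the step a barrier that comes to 16.0 kcal/mol in electronic energy above the separated molecules at ωB97M-V/def2-TZVP//B3LYP-D3(BJ)/def2-SVP in the gas phase. The blind forecast of 22.0 kcal/mol for the barrier in electronic energy above the separated molecules at ωB97M-V/def2-TZVP//B3LYP-D3(BJ)/def2-SVP in the gas phase proved 6.0 kcal/mol too high. The same structures can be taken through other levels: with the saddle point and the minima on both sides kept as optimised at B3LYP-D3(BJ)/def2-SVP, the barrier in electronic energy above the separated molecules in the gas phase comes to 7.9 kcal/mol at B3LYP-D3(BJ)/def2-SVP, 8.0 kcal/mol at B3LYP-D3(BJ)/6-31G(d), 14.8 kcal/mol at M06-2X/def2-TZVP, 6.3 kcal/mol at PBE0-D3(BJ)/def2-SVP and 16.0 kcal/mol at ωB97M-V/def2-TZVP. Taking the functionals in turn, in electronic energy in the gas phase, the change from B3LYP-D3(BJ)/def2-SVP to M06-2X/def2-TZVP//B3LYP-D3(BJ)/def2-SVP raises the barrier, counted from the separated molecules, by 6.9 kcal/mol. Next, in electronic energy in the gas phase, the change from B3LYP-D3(BJ)/def2-SVP to PBE0-D3(BJ)/def2-SVP//B3LYP-D3(BJ)/def2-SVP lowers the barrier, counted from the separated molecules, by 1.6 kcal/mol. For the other basis set, in electronic energy in the gas phase, the change from B3LYP-D3(BJ)/def2-SVP to B3LYP-D3(BJ)/6-31G(d)//B3LYP-D3(BJ)/def2-SVP moves the barrier, counted from the separated molecules, by 0.1 kcal/mol: the two values count as about the same.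

Solvent enters last. For toluene, the barrier, counted from the separated molecules, rises by 1.4 kcal/mol on the way from the gas phase into a conductor-like polarizable continuum model of toluene, at B3LYP-D3(BJ)/def2-SVP, in electronic energy, and the barrier, counted from the separated molecules, rises by 1.7 kcal/mol on the way from the gas phase into the SMD (solvation model based on density) continuum model of toluene, at B3LYP-D3(BJ)/def2-SVP, in electronic energy. For acetonitrile, the barrier, counted from the separated molecules, rises by 2.4 kcal/mol on the way from the gas phase into a conductor-like polarizable continuum model of acetonitrile, at B3LYP-D3(BJ)/def2-SVP, in electronic energy, and the barrier, counted from the separated molecules, rises by 2.3 kcal/mol on the way from the gas phase into the SMD (solvation model based on density) continuum model of acetonitrile, at B3LYP-D3(BJ)/def2-SVP, in electronic energy.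

The step ends with a reaction energy of -38.9 kcal/mol in electronic energy between the minima at the two ends of the path at ωB97M-V/def2-TZVP//B3LYP-D3(BJ)/def2-SVP in the gas phase. Its geometry level gives a reaction energy of -34.6 kcal/mol in electronic energy between the minima at the two ends of the path at B3LYP-D3(BJ)/def2-SVP in the gas phase. The separate molecules give a reaction energy of -46.8 kcal/mol in electronic energy between the separate, relaxed molecules of the two sides at ωB97M-V/def2-TZVP//B3LYP-D3(BJ)/def2-SVP in the gas phase. The blind forecast of -36.0 kcal/mol for the reaction energy in electronic energy between the separate, relaxed molecules of the two sides at ωB97M-V/def2-TZVP//B3LYP-D3(BJ)/def2-SVP in the gas phase proved 10.8 kcal/mol too high.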